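What did the forecaster have to go on? It had the drawn structures, the list of bonds that change, and the method and medium; of the calculation's numbers it had none. The reactant is `NC(C(=O)O)N(N)O`, and the whole step reads `N[CH:5]([C:9](=O)O)[N:7](O)[NH2:2]>>O=[C:9](O)[NH2:2].N/[CH:5]=[N:7]\O`. Anyone can read the following off the drawing. The amino nitrogen N2 hangs on N7, which also bears a hydroxyl group. N7 is joined to C5, and C5 carries the carboxyl carbon C9. In the step C9-N2 forms, C9-C5 breaks and N2-N7 breaks, and the drawn products show that C5-N7 rises to a double bond. The fragments are `NC(=O)O` and `N/C=N\O`.

How did the reasoning run from there? The forecaster reasoned that heavy atoms move and that electrons reorganise around a loop of four atoms, so the barrier should be large. It thought the nitrogen-nitrogen bond weak and polarised by the hydroxyl group, so that bond should break readily. The carboxyl carbon was expected to accept the incoming amino lone pair. The forecaster argued that these features would soften the cost, and it expected a barrier below the cost of simple homolysis. On the position of the saddle point, the forecaster reasoned that release of energy would pull it toward the reactant side. It reasoned further that the new carbon-nitrogen bond would have to be built over a long initial separation, so that the breaking should be advanced at the saddle. It concluded that the transition state would be central. Both breaking bonds were expected to be stretched there, C9-C5 further than N2-N7.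

What has to be known first? The geometry of the reacting ring of four atoms. For the carbon-carbon bond, the optimised structures have a C9-C5 distance of 1.55 Å at the reactant end of the path and a C9-C5 distance of 1.65 Å at the transition state. The forecast of 2.05 Å for C9-C5 came out 0.40 Å too long. The next bond to ask about is the one between the two nitrogens. The computed path starts with an N2-N7 distance of 1.37 Å at the reactant end of the path and reaches an N2-N7 distance of 1.99 Å at the transition state. On that stretch, the forecast of 1.85 Å for N2-N7 came out 0.14 Å too short, which counts as a hit.

How far along is each bond at that point? A convention is needed here: bond orders are Wiberg bond orders in the IAO basis and charges are IAO charges, at B3LYP-D3(BJ)/def2-SVP. By that measure, C9-N2 has made 63% of its change in bond order at the transition state, and N2-N7 has made 53% of its change in bond order. For the remaining bond, C9-C5 has made 19% of its change in bond order. Over the set, the three forming and breaking bonds have made 45% of their change in bond order on average. As to where the saddle lies, the blind forecast that the transition state would be central holds: this is a central transition state.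

How high is the climb? One more convention comes before any energy: energies are given in electronic energy at ωB97M-V/def2-TZVP//B3LYP-D3(BJ)/def2-SVP in the gas phase, unless something else is named, and a barrier is counted from the minimum at the reactant end of the path. The calculation finds a 70.6 kcal/mol barrier in electronic energy above the minimum at the reactant end of the path at ωB97M-V/def2-TZVP//B3LYP-D3(BJ)/def2-SVP in the gas phase. Against this height, the blind forecast of 42.0 kcal/mol for the barrier in electronic energy above the minimum at the reactant end of the path at ωB97M-V/def2-TZVP//B3LYP-D3(BJ)/def2-SVP in the gas phase came out 28.6 kcal/mol too low.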